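`C[C:7](C)=[N+:3]([C:4](N)=O)[CH-:9]C`

A: Three atoms make the ring in which the bonds change: N3, C4 and C9. In the reactant `C[C:7](C)=[N+:3]([C:4](N)=O)[CH-:9]C` both carbons hang on N3. C4 is the carbonyl carbon of the amide group, and C9 is the carbon drawn with the negative charge, next to the positive nitrogen.

B: And in the product `C[C:7](C)=[N:3][CH:9](C)[C:4](N)=O`?

A: There the amide carbon sits on C9. The C4-N3 bond breaks and the C9-C4 bond forms. N3 keeps C9 as a neighbour on both sides, so the amide group changes its place from one atom to the adjacent one.

B: What else sits on these atoms?

A: C9 carries a methyl group and one hydrogen. N3 holds the double bond to C7, which bears two methyl groups. C4 carries its oxygen and the amino group. The formal charges of the reactant are gone in the product.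

B: Then the geometry. How close is C4 to each of its two partners at the saddle point?

A: The calculation gives lengths of 1.51 Å for C4-N3 and 1.92 Å for C9-C4 at the transition state.

B: Distances alone do not tell me how far each bond has changed. What do you count with?

A: With bond orders: by bond order is meant the Wiberg bond order in the IAO basis, by charge the IAO charge, at B3LYP-D3(BJ)/def2-SVP on the data set's geometries. The calculation finds C4-N3 with a bond order of 0.76 at the transition state and C9-C4 with a bond order of 0.42.

B: As shares of the whole change?

A: On that scale C4-N3 stands at 14% of its change in bond order, and C9-C4 stands at 46% of its change in bond order.

B: Which of the two has come further, then?

A: The comparison is plain: at the transition state, C4-N3 is less advanced than C9-C4.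

B: And does the saddle point look like the reactant or like the product?

A: By the average, the two forming and breaking bonds have made 30% of their change in bond order on average at the transition state, and this is an early transition state.

B: The drawn charges made me curious. How is the charge spread over the three ring atoms there?

A: The calculation puts C9 with a charge of -0.18 e at the transition state, C4 with a charge of 0.47 e and N3 with a charge of -0.12 e.

B: What about the double bond next to the ring?

A: The calculation shows C7-N3 with a bond order of 1.51.

B: Now the energies. What is the convention?

A: For the energies, barriers are counted from the reactant as the data set optimised it on its own; unless something else is named they are given in electronic energy, in the gas phase, at B3LYP-D3/TZVP. The RGD1 data set reports no path followed from this saddle point at a DFT level; it assigned the saddle point to this reaction with a trained classifier; the energies, at B3LYP-D3/TZVP, are the set's own, and the bond orders and charges are ours, at B3LYP-D3(BJ)/def2-SVP on the set's geometries. The data set lists this step in the opposite direction: the side told here as the reactant is the one that it lists as the product, and the barrier told here is counted from the data set's own energies of the saddle point and of that side.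

B: How high is the climb?

A: The calculation gives a 19.2 kcal/mol barrier in electronic energy at B3LYP-D3/TZVP in the gas phase (above the reactant as the data set optimised it on its own).

B: How do the two sides compare?

A: The calculation gives a reaction energy of -45.9 kcal/mol in electronic energy at B3LYP-D3/TZVP in the gas phase (between the molecules of the two sides, each as the data set optimised it on its own).

B: And the way back?

A: For the back reaction the calculation gives a reverse barrier in electronic energy at B3LYP-D3/TZVP in the gas phase (above the product as the data set optimised it on its own) that comes to 65.1 kcal/mol.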